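The bonds to be made and broken are read off the labelled reaction `CO/[CH:8]=[CH:4]/[CH:9]=[CH2:3].O=C[CH:6]=[CH2:5]>>CO[C@H:8]1[CH:4]=[CH:9][CH2:3][C@H:6](C=O)[CH2:5]1`. The step drawn here, read from left to right, is a Diels-Alder reaction. The left side holds two molecules. One is methoxybutadiene, an open chain of four carbons, C8, C4, C9 and C3, with the double bonds C4-C8 and C3-C9 joined through the single bond C9-C4. A methoxy group sits on C8 through its oxygen, C4 and C9 each bear one hydrogen, and C3 is a methylene end. Across C4-C8, the methoxy group and C9 are drawn trans. The other molecule is acrolein, whose double bond is C6-C5: C5 is a methylene end, and C6 bears the formyl group. Two bonds form, C3-C6 and C8-C5, each joining one end of the diene to one alkene carbon of acrolein. C3-C9, C4-C8 and C6-C5 each drop to a single bond, and C9-C4 rises to a double bond. No atom is lost, and the methoxy and formyl groups stay as drawn. At the saddle point, the six reacting atoms C3, C9, C4, C8, C5 and C6 form a ring; the transition state is exo, with the diene s-cis. The product is a cyclohexene whose one double bond is C9-C4. In its new six-membered ring, C8 bears the methoxy group, C6 bears the formyl group, and C3 and C5 are methylene groups. C8 and C6 are stereocentres, each drawn with a defined configuration. Counted from the separated molecules: electronic energies, gas phase, geometries from B3LYP-D3(BJ)/def2-SVP throughout. 12.4 kcal/mol at B3LYP-D3(BJ)/def2-SVP, 19.0 kcal/mol at ωB97M-V/def2-TZVP: this step's barrier moves by +6.6 kcal/mol between the two. Of its class 3,831 steps are computed alike: for them that move has a median of +6.7 kcal/mol, and eight of ten lie between +4.2 kcal/mol and +8.0 kcal/mol: this step lies inside that span. A next step of this class computed alike: its barrier at B3LYP-D3(BJ)/def2-SVP plus the class's median, give or take 2.5 kcal/mol, is what to expect at ωB97M-V/def2-TZVP: it held in eight of ten or more of these steps. For this step too the sum came within the allowance: 19.1 kcal/mol, 0.1 kcal/mol from its barrier at ωB97M-V/def2-TZVP.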